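Let me start with what is drawn: `CO/[CH:3]=[CH:4]/[C:2](C(F)(F)F)=[CH:1]\[CH3:5]>>CO[CH2:3]/[CH:4]=[C:2](/C(F)(F)F)[CH:1]=[CH2:5]`. C3 carries the methoxy group. C2 carries the trifluoromethyl group. C5 is a methyl carbon on C1, and it holds H5. Reading along the chain, C3 and C4 share a double bond, C4 is singly bonded to C2, C2 and C1 share a double bond, and C1 is singly bonded to C5. That makes five carbons in a row, with H5 on C5 at one end and the methoxy group on C3 at the other.

Now I compare the two sides. The H5-C5 bond breaks. The H5-C3 bond forms. C1-C2 drops to a single bond, and C4-C3 drops to a single bond. C5-C1 rises to a double bond, and C2-C4 rises to a double bond. The step drawn here, read from left to right, is a [1,5]-sigmatropic hydrogen shift.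

That settles the structures. The saddle point and the minima on both sides were optimised at B3LYP-D3(BJ)/def2-SVP. Every other level is a single point on those structures. How high is the barrier at each level? How far does the number differ from one level to the next?

Here the level is B3LYP-D3(BJ)/def2-SVP in the gas phase, energies are told in electronic energy and a barrier is measured from the reactant at its lowest located minimum, save where something else is named. I take the levels in the order their names suggest: the basis set changes next, then the functional and the basis set change at once. For this hydrogen shift, the calculation gives a barrier that comes to 39.5 kcal/mol in electronic energy above the reactant at its lowest located minimum at B3LYP-D3(BJ)/def2-SVP in the gas phase. The next level brings a barrier that comes to 40.1 kcal/mol in electronic energy above the reactant at its lowest located minimum at B3LYP-D3(BJ)/def2-TZVP//B3LYP-D3(BJ)/def2-SVP in the gas phase. The third level brings a barrier that comes to 41.4 kcal/mol in electronic energy above the reactant at its lowest located minimum at ωB97X-D/6-311+G(d,p)//B3LYP-D3(BJ)/def2-SVP in the gas phase.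

Now the product against the reactant. I keep the same order of levels. This step has a reaction energy of 10.6 kcal/mol in electronic energy between the reactant and the product, each at its lowest located minimum at B3LYP-D3(BJ)/def2-SVP in the gas phase. Next comes a reaction energy of 9.5 kcal/mol in electronic energy between the reactant and the product, each at its lowest located minimum at B3LYP-D3(BJ)/def2-TZVP//B3LYP-D3(BJ)/def2-SVP in the gas phase. Then comes a reaction energy of 9.0 kcal/mol in electronic energy between the reactant and the product, each at its lowest located minimum at ωB97X-D/6-311+G(d,p)//B3LYP-D3(BJ)/def2-SVP in the gas phase.

Back to the barrier, one level at a time, each set against the level of the optimisation. With B3LYP-D3(BJ)/def2-SVP as the reference, B3LYP-D3(BJ)/def2-TZVP//B3LYP-D3(BJ)/def2-SVP moves the barrier, counted from the reactant at its lowest located minimum, by no more than 0.6 kcal/mol, in electronic energy in the gas phase: the two values count as about the same. I go on to the third level. With B3LYP-D3(BJ)/def2-SVP as the reference, ωB97X-D/6-311+G(d,p)//B3LYP-D3(BJ)/def2-SVP gives a barrier, counted from the reactant at its lowest located minimum, that is 1.9 kcal/mol higher, in electronic energy in the gas phase.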